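In `CC(C)O[C:1](=[CH2:6])[CH2:4][N:9]=[N+:3]=[N-:2]>>CC(C)O[C:1]([CH2:6][N:2]=[N+:3]=[N-:9])=[CH2:4]`, the bond to make is N2-C6 and the bond to break is N9-C4. The step drawn here, read from left to right, is a [3,3]-sigmatropic shift of an allylic azide (Winstein rearrangement). The molecules on the two sides of this step are the same, though atoms have changed places: the step is degenerate.

Reading the drawing the way I read any scheme, I start with what is attached to what. The azide chain hangs on C4 through N9, with N3 in the middle and N2 at its free end. C6 is the methylene end of the carbon-carbon double bond, and C1, the carbon between C4 and C6, carries the isopropyl ether oxygen. In the drawn product, C1-C6 drops to a single bond and C4-C1 rises to a double bond, while the azide chain hangs on C6 through N2. The isopropyl group stays on its oxygen at C1 throughout. Three questions come to mind: how stretched are the two bonds at the top of the pass, does charge move between the reacting atoms, and what does the climb cost?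

Start with the lengths. The two end structures of the calculation carry an N9-C4 distance of 1.47 Å at the reactant end of the path and an N2-C6 distance of 1.48 Å at the product end of the path. Between them the calculation locates a structure with a single imaginary frequency of 382i cm-1 and lengths of 1.98 Å for N2-C6 and 2.04 Å for N9-C4 at the transition state. The saddle point is central.

Distances tell only part of the story, and bonding comes next. The bond orders are of Wiberg's kind, in the IAO basis and the charges are IAO charges, at B3LYP-D3(BJ)/def2-SVP. How far has each bond travelled? N2-C6 has made 48% of its change in bond order at the transition state, and N9-C4 has made 56% of its change in bond order. How evenly do the two share the work? The saddle point carries a synchronicity of 0.92 at the transition state. The nitrogen chain takes part as well, with a bond order of 1.83 for N3-N2 at the transition state and a bond order of 1.90 for N9-N3.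

Which atoms take up or give up charge as N2 meets C6? The starting structure has N2 with a charge of -0.20 e at the reactant end of the path and C6 with a charge of -0.40 e. Next to those stand N2 with a charge of -0.30 e at the transition state and C6 with a charge of -0.25 e.

Now the cost. For the energy of the step, the setting, unless another is named: free energy (harmonic, 1 atm), PBE0-D3(BJ)/def2-TZVP//B3LYP-D3(BJ)/def2-SVP, the gas phase, with a barrier measured from the minimum at the reactant end of the path. How high is the pass? The climb comes out as a 27.6 kcal/mol barrier at PBE0-D3(BJ)/def2-TZVP//B3LYP-D3(BJ)/def2-SVP in the gas phase, in free energy (harmonic, 1 atm), above the minimum at the reactant end of the path. Where does the path end? The step closes with a 3.7 kcal/mol reaction energy at PBE0-D3(BJ)/def2-TZVP//B3LYP-D3(BJ)/def2-SVP in the gas phase, in free energy (harmonic, 1 atm), between the minima at the two ends of the path.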